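In `N[CH:2](O)[CH:1](N)[NH:5][CH3:3]>>N[CH-:1][NH+:5]=[CH2:3].N[CH2:2]O`, what has to happen to form C2-H3 and to break C2-C1 and C3-H3, and how high is the barrier?

The class of this step gathers steps that start from one molecule, drawn from two public data sets and recomputed at one level, in each of which, as here, a carbon-hydrogen bond forms, a carbon-carbon bond breaks, a carbon-hydrogen bond breaks and a carbon-nitrogen single bond becomes a double bond. Of a structure only the changing bonds, and which of them have an atom in common, decide on membership; 10 non-hydrogen atoms is the largest member's size.

The reactant is a single open-chain molecule with C1 and C2 as neighbouring carbons. C2 bears an amino group, a hydroxyl group and one hydrogen. C1 bears an amino group, one hydrogen and the amine nitrogen N5, which carries a hydrogen of its own and the methyl carbon C3. H3 is one of the three hydrogens of that methyl group. C2-C1 breaks, and the one reactant ends as two product molecules. C3-H3 breaks and C2-H3 forms in the same step, which places H3, at the start on the methyl carbon, on C2. The product holding C2 is a neutral molecule with a single carbon, and C2 now bears two hydrogens, one of them the former H3, beside its amino and hydroxyl groups. The other product is a chain of C1, N5 and C3, drawn with two formal charges: C3 is a methylene end with a double bond to N5, N5 bears the positive charge, and C1 bears the negative charge.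

One level throughout, B3LYP-D3(BJ)/def2-SVP, gas phase, geometries and harmonic frequencies included; in this class one molecule passes through the saddle point; each barrier is taken from the minimum at the reactant end of the path. Zero-point energy is what a molecule's vibrations keep at absolute zero; a barrier takes in its change from starting point to saddle point. This step's barrier goes from 69.0 kcal/mol in electronic energy to 64.3 kcal/mol with zero-point energy: by -4.7 kcal/mol. In the 69 steps counted for this class the median correction is -5.8 kcal/mol, four in five from -6.5 kcal/mol to -4.4 kcal/mol; this step's correction lies inside that range. The rule to carry over: electronic barrier less 5.8 kcal/mol gives the barrier with zero-point energy, within 1.4 kcal/mol for at least four in five counted steps. Here: 69.0 kcal/mol less 5.8 kcal/mol leaves 63.2 kcal/mol, against 64.3 kcal/mol computed: 1.1 kcal/mol apart, inside the margin. This step's electronic barrier is better taken from ωB97M-V/def2-TZVP, which on the same geometries gives 77.0 kcal/mol.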